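Student: How far does the barrier of this step move between two kinds of calculation, and what do I allow for on a next step of its kind?

Tutor: Take the drawing and read the groups on the reacting atoms: `[H]/N=C([N:5]=C)\[C:8](C)=[CH:4]/C>>[H]/N=C1/[N+:5](=C)[C@@H:4](C)[C-:8]1C`. Sorted by what happens to the bonds, this step stands with steps that start from one molecule, from a public data set, recomputed alike, in which likewise a carbon-nitrogen bond forms and a carbon-carbon double bond becomes a single bond. For the class it counts which bonds change and which of them share an atom, nothing else in the molecule; no member has more than 10 non-hydrogen atoms.

The reactant is one open-chain molecule with no ring in it. C8 carries a methyl group and is double-bonded to C4, which carries one hydrogen and a second methyl group. C8 is also bonded to an unlabelled central carbon. That central carbon holds two nitrogens: a terminal nitrogen with one hydrogen, joined by a double bond, and N5, joined by a single bond. N5 is double-bonded in turn to a methylene end. The chain from N5 to C4 runs through the central carbon and C8.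

In this step C4-N5 forms and C8-C4 drops to a single bond. The product holds a new four-membered ring of three carbons and one nitrogen. N5 now bears a formal positive charge. C4 is now a stereocentre, bearing N5, its hydrogen and its methyl group. C8 bears a formal negative charge beside its methyl group.

Geometries from B3LYP-D3(BJ)/def2-SVP; on them electronic energies in the gas phase, barriers from the minimum at the reactant end of the path. Between B3LYP-D3(BJ)/def2-SVP and ωB97M-V/def2-TZVP this step's barrier moves by +4.0 kcal/mol: from 49.1 kcal/mol to 53.1 kcal/mol. The class's own record, 96 steps computed alike: a median move of -0.5 kcal/mol, eight of ten from -3.4 kcal/mol to +2.8 kcal/mol: this step lies over the upper end of that span. The class's median move is small, -0.5 kcal/mol, so it is the allowance that counts; take the barrier at B3LYP-D3(BJ)/def2-SVP of a next step computed alike and add the median of its class; the barrier at ωB97M-V/def2-TZVP should lie within 3.3 kcal/mol of that: eight of ten or more of the counted steps lay inside. If nothing is added, this step's barrier at B3LYP-D3(BJ)/def2-SVP is 4.0 kcal/mol off the one at ωB97M-V/def2-TZVP; with the median added the sum reads 48.6 kcal/mol and misses by 4.5 kcal/mol: outside the allowance; on this step the median added makes the miss larger, not smaller. The 96 steps counted include this step.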